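Start with only what the drawing can vouch for: `C1COC([C:3]#[N+:5][S-:9])O1.C1C[C:8](=[O:7])CCO1>>C1C[C:8]2(CCO1)[C:3](C1OCCO1)=[N:5][S:9][O:7]2`. One partner holds a five-membered ring with two oxygens. The ring carbon between those oxygens is bonded to C3, which is joined to N5 by a triple bond. N5 carries a formal positive charge, and S9, bonded to N5, carries a formal negative one. The other partner is a six-membered ring holding one ring oxygen, with a carbonyl group opposite it. C8 is the carbon of that carbonyl group and O7 is its oxygen.

What has to change? C3-C8 forms and S9-O7 forms. C8-O7 drops to a single bond, and C3-N5 is drawn triple on the left and double on the right. The product holds a new five-membered ring that shares one carbon with the six-membered ring. As drawn, from left to right, this step is a 1,3-dipolar cycloaddition of a nitrile sulfide to a carbonyl group. This way round is one of two ways in which these two partners could add; calculation alone does not settle which way such partners take in an experiment.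

What, then, does "the barrier" of this step refer to? Counted from where? Computed by which method? Does the number stay put when either choice is changed? Every answer needs a stated convention: unless something else is named, an energy here is an electronic energy at ωB97M-V/def2-TZVP on geometries from B3LYP-D3(BJ)/def2-SVP in the gas phase and a barrier is counted from the separated molecules.

On that footing, the saddle point of the step carries a 19.3 kcal/mol barrier above the separated molecules, in electronic energy at ωB97M-V/def2-TZVP//B3LYP-D3(BJ)/def2-SVP in the gas phase. Do the two partners have to be apart at the start, though? The path itself begins at a minimum where they already lie together, and that minimum is a starting point of its own. Seen from there, the same saddle point carries a 28.1 kcal/mol barrier above the complex of the two partners, in electronic energy at ωB97M-V/def2-TZVP//B3LYP-D3(BJ)/def2-SVP in the gas phase.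

How far apart do the two starting points lie? Counted from the complex of the two partners the barrier in electronic energy at B3LYP-D3(BJ)/def2-SVP in the gas phase is 12.3 kcal/mol higher than counted from the separated molecules. Keep basis-set superposition in mind: with a double-zeta basis, partners that sit close use each other's basis functions, so the complex and the saddle point both come out a few kcal/mol too low relative to the separated molecules.

A second question remains. With the structures left alone, what does the choice of method do to the number? Keeping the structures of the saddle point and of the minima on both sides as B3LYP-D3(BJ)/def2-SVP gave them, the barrier in electronic energy above the separated molecules in the gas phase is 14.3 kcal/mol at B3LYP-D3(BJ)/def2-SVP, 14.7 kcal/mol at B3LYP-D3(BJ)/6-31G(d), 17.7 kcal/mol at B3LYP-D3(BJ)/def2-TZVP, 20.0 kcal/mol at M06-2X/6-311+G(d,p) and 19.3 kcal/mol at ωB97M-V/def2-TZVP.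

How far do the alternatives move the number from the method that produced the geometries? For one alternative, with B3LYP-D3(BJ)/def2-SVP as the reference, B3LYP-D3(BJ)/6-31G(d)//B3LYP-D3(BJ)/def2-SVP moves the barrier, counted from the separated molecules, by no more than 0.4 kcal/mol, in electronic energy in the gas phase: the two values count as about the same. For a second, with B3LYP-D3(BJ)/def2-SVP as the reference, B3LYP-D3(BJ)/def2-TZVP//B3LYP-D3(BJ)/def2-SVP gives a barrier, counted from the separated molecules, that is 3.4 kcal/mol higher, in electronic energy in the gas phase. For a third, with B3LYP-D3(BJ)/def2-SVP as the reference, M06-2X/6-311+G(d,p)//B3LYP-D3(BJ)/def2-SVP gives a barrier, counted from the separated molecules, that is 5.7 kcal/mol higher, in electronic energy in the gas phase.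

All of that concerns how the climb is counted, and the molecules still have to arrive somewhere. Where does the step lead, once the new ring stands? The step has a -5.9 kcal/mol reaction energy between the minima at the two ends of the path, in electronic energy at B3LYP-D3(BJ)/def2-SVP in the gas phase. The path shows a -19.7 kcal/mol reaction energy between the minima at the two ends of the path, in electronic energy at ωB97M-V/def2-TZVP//B3LYP-D3(BJ)/def2-SVP in the gas phase.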